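In `[CH3:8][OH:7].CC(C)CC/[CH:6]=[N:4]/C>>[CH2:8]=[O:7].CC(C)CC[CH2:6][NH:4]C` the bonds to be made are H8-C6 and H7-N4, and the bonds to be broken are H8-C8 and O7-H7. The step drawn here, read from left to right, is an uncatalysed transfer of two hydrogens from an alcohol to an imine.

The alcohol is methanol, `[CH3:8][OH:7]`. Its carbon, C8, bears three hydrogens. H8 is the one that moves, and the other two stay on C8 as spectators. Its oxygen, O7, is bonded to C8 and to H7, the hydroxyl hydrogen.

The imine is `CC(C)CC/[CH:6]=[N:4]/C`. Its double bond joins C6 to N4. C6 bears one hydrogen and a branched chain: two methylene groups, then a carbon with two methyl groups on it. That branch point is the third carbon out from C6, and nothing on the chain carries a label. N4 bears one methyl group, drawn on the opposite side of the double bond from the chain. Neither molecule has a formal charge, and neither contains a ring.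

Now the bookkeeping for each hydrogen. H7 starts on O7 and ends on N4. H8 starts on C8 and ends on C6. The two atoms that give up a hydrogen are neighbours in the alcohol, and the two atoms that take one are neighbours in the imine. The oxygen of the alcohol pairs with the nitrogen, and the carbon of the alcohol pairs with the carbon of the imine. With those four changes, C8-O7 rises to a double bond and C6-N4 drops to a single bond.

Two molecules go in and two come out. The new bonds give `CC(C)CC[CH2:6][NH:4]C`, a secondary amine whose C6 now bears two hydrogens and whose N4 bears a hydrogen of its own, and `[CH2:8]=[O:7]`, formaldehyde, with a bare O7 double-bonded to C8.

In this class two molecules meet at the saddle point; level, geometries and harmonic frequencies: B3LYP-D3(BJ)/def2-SVP; ideal gases, 298.15 K, 1 atm each; barriers count from the separated molecules. The Gibbs free energy of activation is the electronic barrier plus the changes in zero-point energy and thermal enthalpy, plus the entropy term, which is minus the temperature times the change in entropy. A correction of +10.7 kcal/mol leads from 19.0 kcal/mol in electronic energy to 29.7 kcal/mol in free energy. The entropy term alone comes to +12.9 kcal/mol: at the saddle point two molecules move as one unit, and free motion has turned into vibration. In the 76 reactions counted for this class the median correction is +10.6 kcal/mol, four in five from +10.0 kcal/mol to +12.3 kcal/mol; here it lies inside that range. What to try on a further reaction of the class: add 10.6 kcal/mol, allow a margin of 1.7 kcal/mol; at least four cases in five stayed inside that. For this reaction the sum is 29.6 kcal/mol, the computed barrier 29.7 kcal/mol: a gap of 0.1 kcal/mol, inside the margin.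

How often such an estimate holds was counted on some computed cases of the class; for further cases it may hold less often.

With the geometries unchanged, a better level, ωB97M-V/def2-TZVP, gives this step an electronic barrier of 29.5 kcal/mol.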